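In the ylide `C/[N+:3]([CH2-:1])=[CH:2]\C#N` the positively charged N3 carries a methyl group and stands between two carbon ends: C1 is a bare methylene end with the formal negative charge, and C2 bears a hydrogen and a cyano group. In the alkene `FC(F)(F)C(F)(F)[CH:6]=[CH2:4]` C4 is an unsubstituted methylene end, and C6 bears the pentafluoroethyl group. In the step C1-C4 forms and C2-C6 forms. The product `CN1CC[C@H](C(F)(F)C(F)(F)F)[C@@H]1C#N` is a five-membered ring of one nitrogen and four carbons, with the cyano-bearing carbon next to the carbon that holds the fluorinated group. The transition state has the endo shape.

From the structures alone, the forecaster reasoned that the cyano group would spread the negative charge of the ylide and so make the climb somewhat harder than for an unsubstituted ylide. The forecaster thought that the fluorinated group would pull electrons from the alkene and so ease its pairing with the ylide. A fast addition was expected on balance. For the reaction energy, the forecaster argued that two new single bonds would replace a double bond and a charge-separated ylide, and that the release of energy should therefore be large.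

A convention comes before any energy: energies are given in electronic energy at ωB97M-V/def2-TZVP//B3LYP-D3(BJ)/def2-SVP in the gas phase, unless something else is named, and a barrier is counted from the separated molecules. For this saddle point the calculation finds a -0.9 kcal/mol barrier in electronic energy above the separated molecules at ωB97M-V/def2-TZVP//B3LYP-D3(BJ)/def2-SVP in the gas phase. On the height of the climb, the blind forecast of 11.0 kcal/mol for the barrier in electronic energy above the separated molecules at ωB97M-V/def2-TZVP//B3LYP-D3(BJ)/def2-SVP in the gas phase was 11.9 kcal/mol too high. Across the whole step the two sides are separated by a reaction energy of -64.8 kcal/mol in electronic energy between the separate, relaxed molecules of the two sides at ωB97M-V/def2-TZVP//B3LYP-D3(BJ)/def2-SVP in the gas phase. The blind forecast of -47.0 kcal/mol for the reaction energy in electronic energy between the separate, relaxed molecules of the two sides at ωB97M-V/def2-TZVP//B3LYP-D3(BJ)/def2-SVP in the gas phase was 17.8 kcal/mol too high.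

The same saddle point can be quoted in other kinds of energy. With the vibrations at absolute zero included, going from electronic energy to electronic energy with zero-point energy at B3LYP-D3(BJ)/def2-SVP in the gas phase raises the barrier, counted from the separated molecules, by 1.6 kcal/mol. The result is a 0.6 kcal/mol barrier in electronic energy with zero-point energy above the separated molecules at ωB97M-V/def2-TZVP//B3LYP-D3(BJ)/def2-SVP in the gas phase. The thermal terms then lead to a 0.1 kcal/mol barrier in enthalpy above the separated molecules at ωB97M-V/def2-TZVP//B3LYP-D3(BJ)/def2-SVP in the gas phase. The free energy of activation is the difference in free energy between the transition state and the starting molecules, the quantity that enters the rate constant in transition state theory. For this kind, going from electronic energy to free energy (harmonic, 1 atm) at B3LYP-D3(BJ)/def2-SVP in the gas phase raises the barrier, counted from the separated molecules, by 14.9 kcal/mol, and the outcome is a 14.0 kcal/mol barrier in free energy (harmonic, 1 atm) above the separated molecules at ωB97M-V/def2-TZVP//B3LYP-D3(BJ)/def2-SVP in the gas phase. A different handling of the soft vibrations yields a 14.6 kcal/mol barrier in free energy (low modes after Grimme, 1 atm) above the separated molecules at ωB97M-V/def2-TZVP//B3LYP-D3(BJ)/def2-SVP in the gas phase. The standard state is the remaining choice. With the harmonic treatment it leaves a 12.1 kcal/mol barrier in free energy (harmonic, 1 M) above the separated molecules at ωB97M-V/def2-TZVP//B3LYP-D3(BJ)/def2-SVP in the gas phase, and with the other treatment of the soft vibrations a 12.7 kcal/mol barrier in free energy (low modes after Grimme, 1 M) above the separated molecules at ωB97M-V/def2-TZVP//B3LYP-D3(BJ)/def2-SVP in the gas phase.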